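`c1ccc([C@@H:5]2[CH:3]=[CH:1][CH:6]=[CH:8]2)cc1`

Two bonds to hydrogen define this step: H5-C5 breaks and H5-C8 forms. In the reactant `c1ccc([C@@H:5]2[CH:3]=[CH:1][CH:6]=[CH:8]2)cc1`, C5 is the one saturated carbon of the five-membered ring; it bears both H5 and the phenyl group, and its ring neighbours are C3 and C8. The hydrogen therefore passes between adjacent ring atoms, and the product `c1ccc([C:5]2=[CH:3][CH:1]=[CH:6][CH2:8]2)cc1` has its saturated carbon at C8. The drawn double bonds are redistributed in the same step. C5-C3 rises to a double bond and C1-C6 rises to a double bond. C3-C1 drops to a single bond and C6-C8 drops to a single bond. In the product the phenyl group stands on a doubly bonded ring carbon, C5.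

The saddle point and the minima on both sides of it were optimised at B3LYP-D3(BJ)/def2-SVP in the gas phase; every other level discussed below enters as a single point on those geometries. Two questions remain open for this case. How high is the barrier to the hydrogen shift, and how much does that number move when the level is changed?

As to convention, barriers are counted from the reactant at its lowest located minimum; unless something else is named they are given in electronic energy, in the gas phase, at B3LYP-D3(BJ)/def2-SVP. For the hydrogen shift the calculation gives a 23.0 kcal/mol barrier in electronic energy above the reactant at its lowest located minimum at B3LYP-D3(BJ)/def2-SVP in the gas phase. Keeping the functional and changing the basis set, the calculation gives a 24.2 kcal/mol barrier in electronic energy above the reactant at its lowest located minimum at B3LYP-D3(BJ)/def2-TZVP//B3LYP-D3(BJ)/def2-SVP in the gas phase. Returning to the basis set of the geometry and changing the functional, it gives a 21.6 kcal/mol barrier in electronic energy above the reactant at its lowest located minimum at M06-2X/def2-SVP//B3LYP-D3(BJ)/def2-SVP in the gas phase. The third single-point level gives a 22.9 kcal/mol barrier in electronic energy above the reactant at its lowest located minimum at ωB97M-V/def2-SVP//B3LYP-D3(BJ)/def2-SVP in the gas phase.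

What does each level give for the energy of the product side against the reactant side? The geometry's own level gives a reaction energy of -7.4 kcal/mol in electronic energy between the separate, relaxed molecules of the two sides at B3LYP-D3(BJ)/def2-SVP in the gas phase. With the other basis set the calculation gives a reaction energy of -6.9 kcal/mol in electronic energy between the separate, relaxed molecules of the two sides at B3LYP-D3(BJ)/def2-TZVP//B3LYP-D3(BJ)/def2-SVP in the gas phase. The two other functionals give, in turn, a reaction energy of -6.3 kcal/mol in electronic energy between the separate, relaxed molecules of the two sides at M06-2X/def2-SVP//B3LYP-D3(BJ)/def2-SVP in the gas phase and a reaction energy of -5.5 kcal/mol in electronic energy between the separate, relaxed molecules of the two sides at ωB97M-V/def2-SVP//B3LYP-D3(BJ)/def2-SVP in the gas phase.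

The shifts of the barrier against the geometry's own level are taken in the same order of levels. According to the calculation, going from B3LYP-D3(BJ)/def2-SVP to B3LYP-D3(BJ)/def2-TZVP//B3LYP-D3(BJ)/def2-SVP, in electronic energy in the gas phase, raises the barrier, counted from the reactant at its lowest located minimum, by 1.2 kcal/mol. For the second level, going from B3LYP-D3(BJ)/def2-SVP to M06-2X/def2-SVP//B3LYP-D3(BJ)/def2-SVP, in electronic energy in the gas phase, lowers the barrier, counted from the reactant at its lowest located minimum, by 1.5 kcal/mol. For the third, going from B3LYP-D3(BJ)/def2-SVP to ωB97M-V/def2-SVP//B3LYP-D3(BJ)/def2-SVP, in electronic energy in the gas phase, moves the barrier, counted from the reactant at its lowest located minimum, by 0.1 kcal/mol, which counts as about the same.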